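The bonds to make and break stand on the named atoms of `C/[CH:3]=[C:9](/C)[CH:6](C)[CH:2](C)[NH2:5]>>C[CH2:3]/[C:9](C)=[CH:6]\C.[H]/[N:5]=[CH:2]\C`. Sorted by what happens to the bonds, this step stands with steps that start from one molecule, from two public data sets, recomputed alike, in which likewise a carbon-hydrogen bond forms, a carbon-carbon bond breaks, a hydrogen-nitrogen bond breaks, a carbon-carbon single bond becomes a double bond, a carbon-nitrogen single bond becomes a double bond and a carbon-carbon double bond becomes a single bond. In the steps of one class the same bonds change and the same ones share an atom; the members have at most 10 non-hydrogen atoms.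

C3-H5 is the one bond to make; N5-H5 and C6-C2 are the two to break. The starting material is an open-chain primary amine with a carbon-carbon double bond, `C/[CH:3]=[C:9](/C)[CH:6](C)[CH:2](C)[NH2:5]`. N5 carries two hydrogens, H5 being one of them, and it sits on C2. C2 bears a methyl group and a hydrogen and is joined to C6, which also bears a methyl group and a hydrogen. C6 is joined to C9, and C9 carries a methyl group and the double bond to C3, whose own substituents are a methyl group and a hydrogen. H5 travels from N5 to C3, and the chain parts at C6-C2. At the saddle point the reacting atoms form a ring of six atoms: H5, N5, C2, C6, C9 and C3. One molecule gives two. C9-C3 drops to a single bond and C6-C9 rises to a double bond in the alkene `C/[CH:6]=[C:9](/C)[CH2:3]C`, where C3 is now a methylene carbon. C2-N5 rises to a double bond in the imine `[H]/[N:5]=[CH:2]\C`, where N5 keeps one hydrogen.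

Counted from the minimum at the reactant end of the path: electronic energies, gas phase, geometries from B3LYP-D3(BJ)/def2-SVP throughout. 45.7 kcal/mol at B3LYP/def2-SVP, 44.9 kcal/mol at B3LYP-D3(BJ)/def2-SVP: this step's barrier moves by -0.8 kcal/mol between the two. Eight of ten of the 62 steps of its class computed alike show a move between -1.5 kcal/mol and -0.2 kcal/mol, with a median of -0.8 kcal/mol: this step lies inside that span. The barrier at B3LYP-D3(BJ)/def2-SVP of a next step computed alike is estimated by its barrier at B3LYP/def2-SVP with the class's median added, give or take 0.7 kcal/mol: in the class itself that held for eight of ten or more of the steps. With nothing added this step's barriers at B3LYP/def2-SVP and at B3LYP-D3(BJ)/def2-SVP lie 0.8 kcal/mol apart; the class's median added gives a sum of 44.9 kcal/mol, 0.0 kcal/mol away: within the allowance. The 62 steps counted include this step. With the geometries unchanged, a better level, ωB97M-V/def2-TZVP, gives this step a barrier of 53.4 kcal/mol.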